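`C=[CH:3][N:5](C)[C:8](C)=O`

Three groups sit on the nitrogen N5 in the reaction `C=[CH:3][N:5](C)[C:8](C)=O>>C=[C:3]=[N:5]C.C[CH:8]=O`: a methyl group, a vinyl group joined through C3, and an acetyl group joined through its carbonyl carbon C8. A class means here the same pattern of bonds that form, break or change their order, between the same elements; its members are steps of two public data sets, computed anew. The reactant is a tertiary amide, and N5 carries no hydrogen. C3 is the inner carbon of the vinyl group: it bears H3 and N5, and a double bond joins it to the methylene end. C8 bears a methyl group, a double-bonded oxygen and N5, and it carries no hydrogen in the reactant. The methyl group on N5, the methyl group on C8, the carbonyl oxygen and the methylene end stand outside the list of changing bonds. H3 is the one hydrogen that changes its partner: the C3-H3 bond breaks and the C8-H3 bond forms, which carries H3 from the vinyl carbon to the carbonyl carbon. In the same step the N5-C8 bond breaks. This amide bond is the sole link between the acetyl group and the rest of the molecule, so one molecule gives two. The N5-C3 bond rises to a double bond. Altogether one bond forms and two break, and one further bond changes its order. At the saddle point the reacting atoms C3, N5, C8 and H3 form a ring of four atoms. The new molecules are a ketenimine, in which C3 stands between two double bonds, to the methylene carbon and to N5, and acetaldehyde, in which C8 bears the former H3 in place of N5.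

Counted from the minimum at the reactant end of the path: electronic energies, gas phase, geometries from B3LYP-D3(BJ)/def2-SVP throughout. This step's barrier reads 97.8 kcal/mol at M06-2X/def2-TZVP and 96.6 kcal/mol at ωB97M-V/def2-TZVP, a move by -1.2 kcal/mol. Eight of ten of the 86 steps of its class computed alike show a move between -2.0 kcal/mol and -0.3 kcal/mol, with a median of -1.1 kcal/mol: this step lies inside that span. In eight of ten or more of these steps the class's median, added to the barrier at M06-2X/def2-TZVP, gave the barrier at ωB97M-V/def2-TZVP to within 0.9 kcal/mol: on a next step of the class computed alike allow for that much. For this step too the sum came within the allowance: 96.7 kcal/mol, 0.1 kcal/mol from its barrier at ωB97M-V/def2-TZVP; without the median added the miss is 1.2 kcal/mol; this step is itself among the 86 steps counted.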